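The question is which bonds change in the step `[C-:7]#[O+:6].C=C[C:4](=O)[N:5](N)O>>C=C[C:4](=O)[C:7](=[O:6])[N:5](N)O`, and what barrier two kinds of calculation give it. A class here gathers steps in which the same bonds change; in this step a carbon-carbon bond forms, a carbon-nitrogen bond forms, a carbon-nitrogen bond breaks and a carbon-oxygen triple bond becomes a double bond; its fellow members are steps that start from two molecules, from a public data set, recomputed here. The sorting looks at the changing bonds and at which of them share an atom, at nothing beyond in the molecules; the members hold up to 10 non-hydrogen atoms. In the larger molecule, C4 is a carbonyl carbon: it bears its oxygen and a vinyl group, and it is bonded to N5. The vinyl group is joined to C4 by a carbon-carbon single bond, which places its double bond next to the carbonyl group. N5 bears an amino group and a hydroxyl group besides C4, and it carries no hydrogen. The partner is carbon monoxide, in which C7 carries the formal negative charge, O6 carries the formal positive charge, and a triple bond joins the two atoms. The step places C7 between C4 and N5. C4-C7 forms, N5-C7 forms and N5-C4 breaks, while C7-O6 drops to a double bond. At the saddle point C4, N5 and C7 form a three-membered ring, with O6 outside it. New in the product are two carbonyl groups side by side: C4 now bears C7 in place of N5, and C7 bears O6 and N5. Geometries from B3LYP-D3(BJ)/def2-SVP; on them electronic energies in the gas phase, barriers from the separated molecules. From B3LYP-D3(BJ)/def2-SVP to ωB97M-V/def2-TZVP this step's barrier goes from 50.2 kcal/mol to 57.1 kcal/mol: by +6.9 kcal/mol. Among the 68 steps of its class computed alike the median move is +8.7 kcal/mol; between +6.4 kcal/mol and +11.5 kcal/mol lie eight of ten: this step lies inside that span. For a next step of this class computed alike, add the class's median to its barrier at B3LYP-D3(BJ)/def2-SVP and allow 2.8 kcal/mol either way for the barrier at ωB97M-V/def2-TZVP: it held in eight of ten or more of these steps. If nothing is added, this step's barrier at B3LYP-D3(BJ)/def2-SVP is 6.9 kcal/mol off the one at ωB97M-V/def2-TZVP; the sum with the median, 58.9 kcal/mol, is 1.8 kcal/mol off, within the allowance. This step is one of the 68 steps counted.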